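`N[C@H:6]1O[C@@H:4]1/[CH:8]=[NH+:1]\[CH2-:7]`

An amino group on C6 and an unsaturated, nitrogen-bearing chain on C4 flank the ring oxygen in the reactant of `N[C@H:6]1O[C@@H:4]1/[CH:8]=[NH+:1]\[CH2-:7]>>N[CH:6]1O[CH:4]=[CH:8][NH:1][CH2:7]1`. What changes in this step is this: a carbon-carbon bond forms, a carbon-carbon bond breaks, a carbon-carbon single bond becomes a double bond and a carbon-nitrogen double bond becomes a single bond; the class of this step holds steps that start from one molecule, taken from a public data set and computed anew, that share one pattern of such changes with it. In the steps of one class the same bonds change and the same ones share an atom; the members have at most 9 non-hydrogen atoms. The reactant, `[CH2-:7]/[NH+:1]=[CH:8]\[C@H:4]1O[C@@H:6]1N`, is built on a three-membered ring of one oxygen and the two carbons C4 and C6. C6 bears the amino group and one hydrogen; C4 bears one hydrogen and C8. C8, with one hydrogen of its own, is drawn doubly bonded to N1. N1 bears one hydrogen and the formal positive charge, and it is singly bonded to C7, a methylene end with the formal negative charge. Between C6 and C7 a new bond forms, joining the ring carbon that bears the amino group to the methylene end. C6-C4 breaks, which opens the three-membered ring, and C4-C8 rises to a double bond. The product, `N[CH:6]1[CH2:7][NH:1][CH:8]=[CH:4]O1`, is an uncharged six-membered ring of one oxygen, one nitrogen and four carbons, in which C6 bears the amino group, one hydrogen and C7, while C4 and C8 each bear one hydrogen on the new double bond. On geometries from B3LYP-D3(BJ)/def2-SVP throughout: electronic energies in the gas phase, with barriers from the minimum at the reactant end of the path. This step's barrier is 37.4 kcal/mol at M06-2X/def2-TZVP and 37.1 kcal/mol at ωB97M-V/def2-TZVP: it moves by -0.3 kcal/mol. Among the 38 steps of its class computed alike the median move is -1.1 kcal/mol; between -2.1 kcal/mol and -0.3 kcal/mol lie eight of ten: this step lies at the upper edge of that span. What carries over to a next step computed alike is the barrier at M06-2X/def2-TZVP plus the class's median, with an allowance of 1.0 kcal/mol, as an estimate of the barrier at ωB97M-V/def2-TZVP: eight of ten or more of the counted steps lay inside. If nothing is added, this step's barrier at M06-2X/def2-TZVP is 0.3 kcal/mol off the one at ωB97M-V/def2-TZVP; adding the median gives 36.3 kcal/mol and leaves 0.8 kcal/mol: within the allowance; on this step the median added makes the miss larger, not smaller. This step belongs to the 38 steps counted.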